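Let us begin with what the forecaster could see, and what not. The forecaster could see the structures and the bonds that change, but it could see no number from the calculation. You get the same view, so look at the step: `COC(=O)[C:5]([C:2](C)=[CH2:6])=[CH2:4].FC(F)C[CH:9]=[O:8]>>COC(=O)[C:5]1=[C:2](C)[CH2:6][C@@H:9](CC(F)F)[O:8][CH2:4]1`. The step drawn here, read from left to right, is a hetero-Diels-Alder reaction of a diene with a heterodienophile. Partner A is `[CH2:6]=[C:2](C)[C:5](=[CH2:4])C(=O)OC`, which bears C2, C4, C5 and C6, and partner B is `[O:8]=[CH:9]CC(F)F`, which bears O8 and C9.

Read the labels with me. C4 and C6 are the two methylene ends of the diene, C2 carries the methyl group, and C5 carries the ester group. O8 and C9 are the carbonyl of the aldehyde. C6-C9 and C4-O8 are the two bonds that form, so a six-membered ring closes. C2-C5 rises to a double bond, while C6-C2, C5-C4 and C9-O8 each drop to a single bond.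

What should such a pair do? The forecaster reasoned that C9 would be the electrophilic end of the carbonyl. It argued that the methyl group on C2 would push density toward C6 and that the ester group on C5 would pull density away from C4. It judged that C6 should be the more nucleophilic end. C6-C9 should be clearly the more advanced bond, and C4-O8 should be the longer one. The forecaster reasoned that a strong carbonyl pi bond and the penalty for joining two molecules would make this uncatalysed step sluggish. It expected the transition state to be early.

Now to the calculation. Take the finished ring as your yardstick: it has a C6-C9 distance of 1.54 Å at the product end of the path, with a C4-O8 distance of 1.42 Å. And at the saddle point? The optimised structure has a C6-C9 distance of 2.09 Å at the transition state. The forecast of 2.10 Å for C6-C9 turned out 0.01 Å too long, which counts as a hit. In the same structure you find a C4-O8 distance of 2.03 Å. The forecast of 2.50 Å for C4-O8 turned out 0.47 Å too long.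

What carries the system across that saddle point? The computed structure has a single imaginary frequency of 495i cm-1, and the path runs in one stage.

How far have the bonds come? Fix the terms here: charges are IAO charges and bond orders are Wiberg bond orders in the IAO basis, at B3LYP-D3(BJ)/def2-SVP. The saddle point has C6-C9 with a bond order of 0.43 at the transition state, alongside C4-O8 with a bond order of 0.34. C6-C9 has covered 44% of the way to its product bond order, and C4-O8 has covered 35% of the way to its product bond order. On average the two forming bonds stand at 40% of their change in bond order. The blind forecast that the transition state would be early holds: this is an early transition state.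

Now the energies, and the convention for them: unless the sentence names something else, read every energy as free energy (harmonic, 1 atm) at ωB97M-V/def2-TZVP on geometries from B3LYP-D3(BJ)/def2-SVP in the gas phase and every barrier as measured from the separated molecules. The transition state computed for this step is the exo one. Which orbital pair is the one to watch? The gap from the HOMO of partner B to the LUMO of partner A at B3LYP-D3(BJ)/def2-SVP, 6.1 eV, is larger than the gap from the HOMO of partner A to the LUMO of partner B at B3LYP-D3(BJ)/def2-SVP, 5.5 eV. And the charge? Partner A has given up 0.19 e of charge at the transition state, and partner B has taken up 0.19 e of charge at the transition state.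

What does it cost to bend the two molecules into shape? The electronic distortion energy of partner A at B3LYP-D3(BJ)/def2-SVP in the gas phase, 22.1 kcal/mol, is larger than that of partner B, 13.2 kcal/mol. The 22.1 kcal/mol of electronic energy to distort partner A, the 13.2 kcal/mol of electronic energy to distort partner B and the electronic interaction energy of -23.0 kcal/mol between them add up to the barrier of 12.3 kcal/mol in electronic energy above the separated molecules at B3LYP-D3(BJ)/def2-SVP in the gas phase.

Where does the step end up? The calculation arrives at a reaction energy of -16.9 kcal/mol at ωB97M-V/def2-TZVP//B3LYP-D3(BJ)/def2-SVP in the gas phase, in free energy (harmonic, 1 atm), between the separate, relaxed molecules of the two sides.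

So how high is the climb you have to pay for? The step stands behind a 36.0 kcal/mol barrier at ωB97M-V/def2-TZVP//B3LYP-D3(BJ)/def2-SVP in the gas phase, in free energy (harmonic, 1 atm), above the separated molecules. The blind forecast of 33.0 kcal/mol for the barrier in free energy (harmonic, 1 atm) above the separated molecules at ωB97M-V/def2-TZVP//B3LYP-D3(BJ)/def2-SVP in the gas phase turned out 3.0 kcal/mol too low.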